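`CO[C:1]([O:2][CH2:7][C:6](c1cccc(F)c1)=[CH2:3])=[S:5]>>CO[C:1](=[O:2])[S:5][CH2:3][C:6](c1cccc(F)c1)=[CH2:7]`

`CO[C:1]([O:2][CH2:7][C:6](c1ccccc1)=[CH2:3])=[S:5]>>CO[C:1](=[O:2])[S:5][CH2:3][C:6](c1ccccc1)=[CH2:7]`

One class holds both reactions shown: taken from left to right as drawn, either one is a [3,3] rearrangement of an O-allylic thiono compound to the S-allylic thiolo compound, drawn as one step.

The single change between the two structures is one fluorine: the 3-fluorophenyl member carries it on the aromatic ring, at ring position three, with the carbon bonded to C6 counted as position one, and the phenyl member has a hydrogen there. On the left-hand side of each reaction, C1 bears a methoxy group, a double bond to S5 and a single bond to O2. O2 is joined to the methylene carbon C7, C7 is joined to C6, and C6 is double-bonded to the terminal methylene carbon C3. The right-hand side of each reaction is the thiolo compound: C1 is now a carbonyl carbon, and S5 links it to the allylic unit.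

Both reactions change the same bonds. S5-C3 is a new bond, and O2-C7 is gone. C1-O2 rises to a double bond and S5-C1 drops to a single bond. C7-C6 rises to a double bond and C6-C3 drops to a single bond.

The aromatic ring that differs between the members stands directly on C6 on both sides of the reaction, and C6 is an atom whose bonds change. The fluorine is further off, four bonds from C6.

Two reaction energies within 1.0 kcal/mol of each other are too close to call; otherwise the more negative one is named as the lower; reactants and products keep their gas-phase structures, and the solvent model is applied to these in a single-point calculation; both reaction energies are defined alike: the difference between the reactant and the product, each at its lowest located minimum, with the left-hand side subtracted; the four reaction energies are electronic energies, computed at B3LYP-D3(BJ)/def2-SVP.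

For the reaction energy in the gas phase the calculation returns -17.7 kcal/mol for the 3-fluorophenyl member and -15.3 kcal/mol for the phenyl member; the 3-fluorophenyl member's reaction energy is the lower of the two, by 2.4 kcal/mol.

The reaction energies in a conductor-like polarizable continuum model of toluene are -17.2 kcal/mol (the 3-fluorophenyl member) and -15.3 kcal/mol (the phenyl member); the two differ by 1.9 kcal/mol, with the 3-fluorophenyl member the lower.

Subtracting the 3-fluorophenyl member's reaction energy from the phenyl member's gives the energy of a formal exchange: the phenyl member's reaction forwards, the 3-fluorophenyl member's backwards.

Putting the conductor-like model of toluene in place of the gas phase shifts the 3-fluorophenyl member's reaction energy by +0.5 kcal/mol and the phenyl member's by 0.0 kcal/mol; the difference was +2.4 kcal/mol and becomes +1.9 kcal/mol: a change of 0.5 kcal/mol.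

For this class the count runs over 143 pairs, which draw on 121 reactions: a pair's difference changes by a median of 0.2 kcal/mol, against 0.2 kcal/mol for a reaction energy alone, both as sizes; in eight pairs out of ten the change is 0.3 kcal/mol or less; a lower member can be named in the gas phase in 64 pairs: in the conductor-like model of toluene the same member is lower in 57, the other in none, and the call is too close in 7; this pair was itself counted.

On a further pair from this class, no correction is applied: the difference in the gas phase is taken over in the conductor-like model of toluene, and eight times out of ten that misses by 0.3 kcal/mol or less; the ranking is kept in 57 of 64 ranked pairs; in this class one reaction energy alone shifts no more than a difference changes: 0.2 kcal/mol against 0.2 kcal/mol in the median; the counts compare one setting with the other and give no verdict on the continuum model.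

Carried over unchanged, this pair's difference would be off by 0.5 kcal/mol, outside the 0.3 kcal/mol allowed; and the 3-fluorophenyl member keeps the lower reaction energy from the gas phase to the conductor-like model of toluene.

How often such an estimate holds was counted on some computed cases of the class; for further cases it may hold less often.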